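In the drawn reaction `[Cl:5][C:8][Cl:1].C[C:7]#[C:4]C1OCCO1>>C[C:7]1=[C:4](C2OCCO2)[C@:8]1([Cl:5])[Cl:1]` two chlorine atoms, Cl1 and Cl5, stand on C8, while a methyl group and a five-membered ring stand on the two alkyne carbons. As drawn, from left to right, this step is an addition of a singlet carbene to an alkyne (a cyclopropene forms). The carbene `[Cl:5][C:8][Cl:1]` is a neutral molecule of three atoms: C8 carries Cl1 and Cl5 and no other substituent, and it bears no hydrogen. The alkyne `C[C:7]#[C:4]C1OCCO1` has its triple bond between C7 and C4, and neither of these atoms bears hydrogen. C7 carries the methyl group. C4 carries a saturated ring of five atoms, three carbons and two oxygens, and is attached to the ring carbon that lies between the two oxygen atoms. That ring carbon holds one hydrogen. The two ends of the alkyne therefore differ: the carbon next to C7 has three hydrogen neighbours, and the carbon next to C4 has two oxygen neighbours. No bond of the methyl group or of the oxygen ring is among those that change. Two bonds form in this step, C8-C7 and C8-C4, and both start from the one carbene carbon, which thus becomes joined to both ends of the alkyne. C7-C4, the triple bond of the alkyne, is a double bond in the product `C[C:7]1=[C:4](C2OCCO2)[C:8]1([Cl:5])[Cl:1]`. That product holds a new three-membered ring, in which C8 bears the two chlorine atoms and the ring double bond carries the methyl group on C7 and the oxygen ring on C4. Counted from the complex of the two partners: electronic energies, gas phase, geometries from B3LYP-D3(BJ)/def2-SVP throughout. Counted from the separated molecules this step's barrier at B3LYP-D3(BJ)/def2-SVP is negative, -4.9 kcal/mol: the two first bind to a complex 6.5 kcal/mol below them, and the saddle point still lies below where they started; so the barriers here count from that complex. Keep basis-set superposition in mind: with a double-zeta basis, partners that sit close use each other's basis functions, so the complex and the saddle point both come out a few kcal/mol too low relative to the separated molecules. The barrier of this step: 1.6 kcal/mol at B3LYP-D3(BJ)/def2-SVP; 2.0 kcal/mol at B3LYP-D3(BJ)/def2-TZVP; the move, +0.4 kcal/mol. The 111 steps of its class computed alike show +0.6 kcal/mol in the median for that change, eight of ten between 0.0 kcal/mol and +1.1 kcal/mol: this step lies inside that span. Add the class's median to a barrier at B3LYP-D3(BJ)/def2-SVP: in eight of ten or more of these steps the sum lay within 0.6 kcal/mol of the barrier at B3LYP-D3(BJ)/def2-TZVP; on a next step of the class allow for as much. For this step too the sum came within the allowance: 2.2 kcal/mol, 0.2 kcal/mol from its barrier at B3LYP-D3(BJ)/def2-TZVP; taken as it is, the barrier at B3LYP-D3(BJ)/def2-SVP misses that at B3LYP-D3(BJ)/def2-TZVP by 0.4 kcal/mol; this step is one of the 111 steps counted.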